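A: The forecaster saw the structures, the bonds that change, the level, the medium and what was asked. It saw no number of the calculation. This is the reaction it had in front of it: `O(CC(F)(F)F)[C@@:2]([NH2+:4]CCC)([C@H]([C@@H](C)O)N1C(C2=C(CCCC2)C1=O)=O)[O-:5].c1ccc[c:7]([nH:8]1)=[O:10]>>C1(=O)C2CCCCC=2C(=O)N1[C@H]([C@@:2]([OH:5])(OCC(F)(F)F)[NH:4]CCC)[C@@H](C)O.[OH:10][c:7]1cccc[n:8]1`

B: Read the drawing for me. Which atoms matter?

A: In the substrate, C2 carries N4, O5, the trifluoroethoxy group and a carbon side chain. N4 bears a formal positive charge and O5 a formal negative charge. The pyridone is a six-membered ring with H8 on N8 and O10 on C7. As drawn, O5-H8 and H4-O10 form, while N4-H4 and N8-H8 break. Neither product bears a formal charge. O5 is a hydroxyl oxygen in one product, and O10 is a hydroxyl oxygen in the other.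

B: Name the step.

A: As drawn, the step is a proton relay by way of 2-pyridone which converts a zwitterionic tetrahedral adduct into the neutral one.

B: What did the forecaster make of the charges?

A: The forecaster reasoned that separated charges on neighbouring atoms would be very poorly supported. It thought that neutralising them would release a great deal of energy, even after a penalty for the pyridone changing tautomer. It concluded that so strongly downhill a step should have a very early barrier.

B: And the two moving hydrogens?

A: The forecaster judged the alkoxide at O5 to be the driving force, so H8 should move first. In the forecaster's view O5-H8 should be close to formed at the transition state and somewhat stretched compared with a finished hydroxyl bond. The forecaster reasoned that negative charge building on O10 would make that oxygen more basic and draw H4 away from N4. N4-H4 should then be only moderately stretched at the saddle point.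

B: Now the calculation. What stands behind its numbers?

A: Behind both energies and geometries stands OrbMol v2, which is a neural network potential. Energies are gas-phase electronic energy, counted from the minimum on the reactant side, unless noted; in that minimum the molecules form a single complex.

B: What is the energy balance of the step?

A: The step comes with a reaction energy that comes to -2.0 kcal/mol from one end of the path to the other, with the products together as one complex. At this level, and from complex to complex, the step is less downhill than the forecaster expected.

B: How large is the barrier?

A: On the climb itself, the computation finds a barrier that comes to 3.8 kcal/mol. The blind guess of 2.5 kcal/mol for the barrier turned out 1.3 kcal/mol too low. The path was traced from one initial conformer.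

B: Turn to the transition state, with O5 as the place to begin.

A: GFN2-xTB yielded the Wiberg bond orders. The optimised saddle point has O5-H8 measuring 1.13 Å in the transition structure. The forecast of 1.15 Å for O5-H8 proved 0.02 Å too long. That same structure carries O5-H8 with a bond order of 0.52. For comparison, the computation returns an O5-H8 distance of 0.99 Å at the path's product end.

B: What about the nitrogen of the pyridone?

A: N8 shows N8-H8 of length 1.06 Å at the start of the path, against N8-H8 measuring 1.37 Å at the transition state. The saddle point carries N8-H8 with a bond order of 0.34.

B: And O10?

A: The pyridone oxygen has H4-O10 at 1.50 Å in the transition structure, set beside an H4-O10 distance of 1.00 Å at the product end. At the transition state, the computation shows H4-O10 with a bond order of 0.18 at the saddle. O5-H8 at the transition state, 1.13 Å, is shorter than H4-O10, 1.50 Å. The two carbon-oxygen bonds show C2-O5 with a bond order of 1.13 at the saddle and O10-C7 with a bond order of 1.37.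

B: That leaves N4.

A: The saddle point carries N4-H4 with a bond order of 0.70. The geometries have an N4-H4 separation of 1.04 Å at the reactant end of the path, against N4-H4 measuring 1.09 Å at the saddle. The guess of 1.13 Å for N4-H4 came out 0.04 Å too long. The potential imitates ωB97M-V in def2-TZVPD. A shift fitted to DFT on similar steps lowered the energy of the saddle point by three tenths of a kcal/mol.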